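`CC(=O)c1cc[n:4]cc1.CC[C@H:1](C)[Cl:3]`

C1 is a secondary carbon: it carries the chlorine Cl3, a methyl group, an ethyl group and a hydrogen. N4 is the nitrogen of a six-membered ring, and the ring carbon para to N4 bears an acetyl group. The reaction as drawn is `CC(=O)c1cc[n:4]cc1.CC[C@H:1](C)[Cl:3]>>CC[C@@H:1](C)[n+:4]1ccc(C(C)=O)cc1.[Cl-:3]`. As drawn, from left to right, this step is a Menshutkin-type alkylation of an azine at nitrogen by an alkyl halide. The bond N4-C1 forms and the bond C1-Cl3 breaks. N4 carries a formal positive charge in the product, which stands beside a chloride ion.

One saddle point separates these two sides. How high is it? Does its height stay one number when the kind of energy changes, or when the level of theory changes? And where does the step lead?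

Height needs a convention. Unless something else is named, an energy here is an electronic energy at ωB97M-V/def2-TZVP on geometries from B3LYP-D3(BJ)/ma-def2-SVP (with p functions on hydrogen) in a conductor-like polarizable continuum model of acetonitrile, and a barrier is counted from the separated molecules; the geometries were optimised in that medium too. For this saddle point the calculation gives a barrier in electronic energy above the separated molecules at ωB97M-V/def2-TZVP//B3LYP-D3(BJ)/ma-def2-SVP (with p functions on hydrogen) in a conductor-like polarizable continuum model of acetonitrile that comes to 20.6 kcal/mol.

Does that number stay put once the vibrations enter? Going from electronic energy to electronic energy with zero-point energy at B3LYP-D3(BJ)/ma-def2-SVP (with p functions on hydrogen) in a conductor-like polarizable continuum model of acetonitrile moves the barrier, counted from the separated molecules, by 0.3 kcal/mol, which counts as about the same. Beside it, the step has a barrier in electronic energy with zero-point energy above the separated molecules at ωB97M-V/def2-TZVP//B3LYP-D3(BJ)/ma-def2-SVP (with p functions on hydrogen) in a conductor-like polarizable continuum model of acetonitrile that comes to 20.3 kcal/mol.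

What about the enthalpy? Here the step has a barrier in enthalpy above the separated molecules at ωB97M-V/def2-TZVP//B3LYP-D3(BJ)/ma-def2-SVP (with p functions on hydrogen) in a conductor-like polarizable continuum model of acetonitrile that comes to 20.8 kcal/mol.

And the free energy? The computed saddle point now shows a barrier in free energy (harmonic, 1 atm) above the separated molecules at ωB97M-V/def2-TZVP//B3LYP-D3(BJ)/ma-def2-SVP (with p functions on hydrogen) in a conductor-like polarizable continuum model of acetonitrile that comes to 30.9 kcal/mol. Going from electronic energy to free energy (harmonic, 1 atm) at B3LYP-D3(BJ)/ma-def2-SVP (with p functions on hydrogen) in a conductor-like polarizable continuum model of acetonitrile raises the barrier, counted from the separated molecules, by 10.3 kcal/mol.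

Does the treatment of the low modes matter? The step then shows a barrier in free energy (low modes after Grimme, 1 atm) above the separated molecules at ωB97M-V/def2-TZVP//B3LYP-D3(BJ)/ma-def2-SVP (with p functions on hydrogen) in a conductor-like polarizable continuum model of acetonitrile that comes to 32.6 kcal/mol.

One choice remains among the kinds of energy. The standard state of a free energy for a dissolved species is the reference concentration or pressure at which that species is taken to be present. With the other reference, the step has a barrier in free energy (harmonic, 1 M) above the separated molecules at ωB97M-V/def2-TZVP//B3LYP-D3(BJ)/ma-def2-SVP (with p functions on hydrogen) in a conductor-like polarizable continuum model of acetonitrile that comes to 29.0 kcal/mol. Its partner among the low-mode numbers is a barrier in free energy (low modes after Grimme, 1 M) above the separated molecules at ωB97M-V/def2-TZVP//B3LYP-D3(BJ)/ma-def2-SVP (with p functions on hydrogen) in a conductor-like polarizable continuum model of acetonitrile that comes to 30.7 kcal/mol.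

How far does the number move with the level of theory alone? Keeping the structures of the saddle point and of the minima on both sides as B3LYP-D3(BJ)/ma-def2-SVP (with p functions on hydrogen) gave them, the barrier in electronic energy above the separated molecules in a conductor-like polarizable continuum model of acetonitrile is 12.3 kcal/mol at B3LYP-D3(BJ)/ma-def2-SVP (with p functions on hydrogen), 15.7 kcal/mol at B3LYP-D3(BJ)/def2-TZVP, 20.0 kcal/mol at PBE0-D3(BJ)/def2-TZVP and 20.6 kcal/mol at ωB97M-V/def2-TZVP.

Where does the step lead?

The step has a -11.7 kcal/mol reaction energy in electronic energy between the minima at the two ends of the path at ωB97M-V/def2-TZVP//B3LYP-D3(BJ)/ma-def2-SVP (with p functions on hydrogen) in a conductor-like polarizable continuum model of acetonitrile.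

The path shows a -19.1 kcal/mol reaction energy in electronic energy between the minima at the two ends of the path at B3LYP-D3(BJ)/ma-def2-SVP (with p functions on hydrogen) in a conductor-like polarizable continuum model of acetonitrile.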